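`O=[C:3]=[CH:7]F.O=[C:6]=[CH:1]F`

Fluorine and hydrogen sit on the reacting carbons C7 and C1, and each of these carbons is doubly bonded to a further reacting carbon, C3 or C6, which carries a doubly bonded oxygen: `O=[C:3]=[CH:7]F.O=[C:6]=[CH:1]F>>O=[C:3]1[C@@H:7](F)[C:6](=O)[C@@H:1]1F`. The step drawn here, read from left to right, is a [2+2] cycloaddition of two ketenes to a cyclobutane-1,3-dione. Both reactants are the same molecule, fluoroketene, `O=C=CF`; in one copy the labelled atoms are C3 and C7, in the other C6 and C1. The product, `O=[C:6]1[C@H:7](F)[C:3](=O)[C@H:1]1F`, is a four-membered carbon ring with two carbonyl groups at alternating ring positions and a fluorine on each of the other two. Two bonds form, C7-C6 and C3-C1, each joining the fluorine-bearing carbon of one molecule to the carbonyl carbon of the other. C7-C3 drops to a single bond, and C1-C6 drops to a single bond. On the product side C7 and C1 are drawn as stereocentres, each bonded to fluorine, hydrogen, C3 and C6. A reaction energy is the difference between the separate, relaxed molecules of the two sides; the geometries come from B3LYP-D3(BJ)/def2-SVP and stay the same at both levels; the comparison is of electronic energies in the gas phase. At B3LYP-D3(BJ)/def2-SVP this step's reaction energy is -41.8 kcal/mol; at B3LYP-D3(BJ)/def2-TZVP it is -36.4 kcal/mol; that is a shift of +5.4 kcal/mol. Within the class, over 52 counted steps, the shift has a median of +6.9 kcal/mol, eight of ten from +6.0 kcal/mol to +8.0 kcal/mol; this step is among those counted and lies under that span. Given a further step of the class, the class's rule gives that step's reaction energy at B3LYP-D3(BJ)/def2-TZVP as the one at B3LYP-D3(BJ)/def2-SVP plus 6.9 kcal/mol, usually to within 1.1 kcal/mol (how far that span reaches from its median); the margin tells how well the one level can stand in for the other in this class, not how accurate either is. On this step: -41.8 kcal/mol plus 6.9 kcal/mol gives -34.9 kcal/mol, where B3LYP-D3(BJ)/def2-TZVP gives -36.4 kcal/mol, a gap of 1.5 kcal/mol, outside the margin.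

How often such an estimate holds was counted on some computed cases of the class; for further cases it may hold less often.

B3LYP-D3(BJ)/def2-TZVP puts this step's reaction energy too high: on the same geometries ωB97M-V/def2-TZVP gives -42.2 kcal/mol.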